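Both reactants, `[CH2:3]=[CH:2][CH2:1][N:6](C)[C:8](=[CH2:5])C(OC)OC` and `[CH2:3]=[CH:2][CH2:1][N:6](C)[C:8](=[CH2:5])OC(C)C`, carry on N6 a methyl group and an allyl chain running C1, C2, C3. N6 is also bonded to C8, and C8 carries a double bond to the methylene end C5. The one difference sits on C8. The dimethoxymethyl member has a saturated carbon there, bearing two methoxy groups, and the isopropoxy member has an oxygen there, bearing an isopropyl group.

Which bonds have to change? C5-C3 forms and N6-C1 breaks, and the reacting atoms form a ring of six. C8-N6 rises to a double bond and C5-C8 drops to a single bond. C1-C2 rises to a double bond and C2-C3 drops to a single bond. C8 makes and breaks no bond as drawn, yet two of its bonds change order, so the varied group sits directly on a reacting atom.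

What should that group do? The forecaster reasoned that the two oxygens of the dimethoxymethyl group stood two bonds away from the reacting framework and could not donate into the forming carbon-nitrogen double bond. It expected partial positive charge to build at C8 on the way to the transition state. The forecaster argued that an oxygen bonded directly to C8 would stabilise exactly that charge by lone-pair donation. The forecaster expected the isopropoxy member to have the lower barrier, and it guessed the size of the gap as well.

Unless something else is named, an energy here is an electronic energy at ωB97M-V/def2-TZVP on geometries from B3LYP-D3(BJ)/def2-SVP in the gas phase, and a barrier is counted from the reactant at its lowest located minimum. On the order of the two members, the blind forecast that the isopropoxy member would have the lower barrier holds: the barrier in electronic energy above the reactant at its lowest located minimum at ωB97M-V/def2-TZVP//B3LYP-D3(BJ)/def2-SVP in the gas phase for the isopropoxy member, 34.5 kcal/mol, is lower than that for the dimethoxymethyl member, 39.5 kcal/mol. In the calculation, the barrier in electronic energy above the reactant at its lowest located minimum at ωB97M-V/def2-TZVP//B3LYP-D3(BJ)/def2-SVP in the gas phase of the isopropoxy member lies 5.0 kcal/mol below that of the dimethoxymethyl member. The blind forecast of 4.0 kcal/mol for the gap by which the isopropoxy member would lie below the other, both barriers taken in electronic energy above the reactant at its lowest located minimum at ωB97M-V/def2-TZVP//B3LYP-D3(BJ)/def2-SVP in the gas phase, came out 1.0 kcal/mol too small, which counts as a hit.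

What do the two transition states look like? At each of them the six reacting atoms form a chair. By bond order is meant the Wiberg bond order in the IAO basis, by charge the IAO charge, at B3LYP-D3(BJ)/def2-SVP. How far have C5-C3 and N6-C1 come? The two members are about the same in the share of its change in bond order that C5-C3 has made, the share of its change in bond order that N6-C1 has made, the charge on C1 and the charge on C3, all at the transition state. The transition state is central in both members.

What about the atoms beside C8? C5 and N6 are the two ring atoms bonded to it. On the carbon end of that pair, the charge on C5 at the transition state of the dimethoxymethyl member, -0.29 e, is more positive than that at the transition state of the isopropoxy member, -0.33 e. On the nitrogen end, the charge on N6 at the transition state of the isopropoxy member, -0.30 e, is more negative than that at the transition state of the dimethoxymethyl member, -0.26 e.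

Where does the step end? Each product has the new bond C5-C3 and a double bond between C8 and N6, with the varied group still on C8. Over the whole step, the calculation finds that the reaction energy in electronic energy between the separate, relaxed molecules of the two sides at ωB97M-V/def2-TZVP//B3LYP-D3(BJ)/def2-SVP in the gas phase for the dimethoxymethyl member, -7.4 kcal/mol, is higher than that for the isopropoxy member, -15.8 kcal/mol.

Taken again with the method that supplied the geometries, the barrier in electronic energy above the reactant at its lowest located minimum at B3LYP-D3(BJ)/def2-SVP in the gas phase for the isopropoxy member, 30.9 kcal/mol, is lower than that for the dimethoxymethyl member, 36.3 kcal/mol.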